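How far along its path does the saddle point lie in `C[C:3]1=[CH:8][CH:9]=[CH:6][C@:7]1(C)[CH:4]=O>>C[C:3]1=[C:7](C)[C@@H:6]([CH:4]=O)[CH:9]=[CH:8]1`, and where does that stand among steps of its kind?

Let us start with the bonds that have to be made and broken: C4-C6 forms and C4-C7 breaks. Those are the two bonds that appear and vanish as drawn, and four other bonds change their order.

Now read the reactant. It is a ring of five carbon atoms, running C3, C8, C9, C6, C7 and back to C3. Its two double bonds are C8-C3 and C6-C9. C7 is the one ring atom with no double bond. It carries a methyl group and a formyl group, and the carbon of that formyl group is C4. C7 therefore has four carbon neighbours and no hydrogen: C3, C6, the methyl carbon and C4. C3 carries a second methyl group and stands right next to C7. C8, C9 and C6 each carry one hydrogen.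

As drawn, from left to right, this step is a [1,5]-sigmatropic shift of an acyl group around a cyclopentadiene ring.

Follow the formyl group through the drawing. C4 is attached to C7 in the reactant and to C6 in the product, and C6 is a direct neighbour of C7 in the ring. C4 keeps its hydrogen and its oxygen on both sides of the arrow, so the formyl group moves as a unit.

The ring answers with a change in its double bonds. C7-C3 rises to a double bond. C9-C8 rises to a double bond. C6-C9 drops to a single bond, and C8-C3 drops to a single bond.

Now read the product. The same five carbon atoms form the ring. C7 has kept its methyl group and has lost the formyl group, and it is now doubly bonded to C3, which still bears its own methyl group. The two methyl groups thus stand on the two ends of one double bond. C6 is now the ring atom with no double bond, and it bears the formyl group beside the hydrogen it already had. C9 and C8 each keep their hydrogen. The stereocentre of the reactant is C7, and the stereocentre of the product is C6.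

At B3LYP-D3(BJ)/def2-SVP in the gas phase: electronic energies, counted from the minimum at the reactant end of the path; a bond's progress is the share made of its change in Wiberg bond order between the path's two ends.

14.6 kcal/mol is the barrier, -0.3 kcal/mol the reaction energy.

At the saddle point C4-C6 measures 1.83 Å (bond order 0.48) and C4-C7 measures 1.84 Å (bond order 0.46).

At the saddle point the two forming and breaking bonds have come 50% of their way on the mean; its class, 97 steps computed alike, has a median of 50%, with eight of ten from 48% to 52%: this step lies inside that span.

Up to a reaction energy of -1.7 kcal/mol, their median, these steps make up the half with the lower reaction energies, with saddle points at a median of 49%; the other half at 50%: within a point of each other: in this class the two halves do not part; this step is of the half with the higher reaction energies.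

Three classes, computed alike and ordered by their median reaction energies, each with that median and, behind it, the median of how far the bonds have come at its saddle points: a Diels-Alder reaction with an alkyne as the dienophile, 78 steps: -54.9 kcal/mol, 29%; a 1,3-dipolar cycloaddition of a nitrone to an imine, 39 steps: -12.6 kcal/mol, 44%; this step's class, 97 steps: -1.7 kcal/mol, 50%.

A next step of this step's class has 2 points to allow for around the class's median: eight of ten or more of its steps keep within that.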